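The methoxy member is `CO[C:3](OC)=[C:1]=O.C[C:5]#[CH:9]>>CO[C:3]1(OC)[C:1](=O)[C:5](C)=[CH:9]1`, and the methoxymethyl member is `COC[C:3](COC)=[C:1]=O.C[C:5]#[CH:9]>>COC[C:3]1(COC)[C:1](=O)[C:5](C)=[CH:9]1`.

As drawn, from left to right, either reaction is a [2+2] cycloaddition of a ketene with an alkyne to a cyclobutenone.

The single change between the two structures lies on C3 of the ketene: the methoxy member carries two methoxy groups there, the methoxymethyl member two methoxymethyl groups. In the methoxy member, an oxygen atom of each group is bonded directly to C3; in the methoxymethyl member, a methylene carbon stands between C3 and each ether oxygen. C3 is itself a reacting atom, so the varied groups sit on an atom that takes part in a new bond. In either ketene, C1 is double-bonded to C3 and to the carbonyl oxygen. The partner in both reactions is the same terminal alkyne, with a methyl group on C5 and a hydrogen on C9. Two bonds form in both members: C3-C9 and C1-C5. No bond breaks as drawn. C3-C1 drops to a single bond, and C5-C9, a triple bond in the alkyne, stands as a double bond in the product. Each product is a cyclobutenone with a four-membered carbon ring. In that ring, C1 is the ketone carbon and C3, bonded to C1 and C9, is a saturated carbon bearing the two varied groups.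

A gap is called only where it is larger than 1.0 kcal/mol; both members' barriers are counted from the separated molecules; both kinds of energy rest on the geometries computed at B3LYP-D3(BJ)/def2-SVP, and the harmonic frequencies are computed there too; the numbers compared are barriers at B3LYP-D3(BJ)/def2-SVP in the gas phase; to get the zero-point-corrected energy, the harmonic vibrations' zero-point energy is added to the electronic energy.

In electronic energy, the methoxy member has a barrier of 9.5 kcal/mol and the methoxymethyl member one of 25.9 kcal/mol: the methoxy member has the lower one, by 16.4 kcal/mol.

In the zero-point-corrected energy the calculation gives 10.1 kcal/mol for the methoxy member and 26.5 kcal/mol for the methoxymethyl member, a gap of 16.4 kcal/mol with the methoxy member as the lower.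

The barriers move by +0.6 kcal/mol for the methoxy member and by +0.6 kcal/mol for the methoxymethyl member between electronic energy and the zero-point-corrected energy; the gap, the methoxymethyl member's barrier less the methoxy member's, stays at +16.4 kcal/mol: no move, to the tenth.

For the 60 pairs counted in this class, which 53 reactions make up, barriers move by 0.4 kcal/mol in the median, gaps by 0.2 kcal/mol, each taken without its sign; in eight of ten pairs the gap moves by 0.4 kcal/mol at most; counted over the 50 pairs whose gap is called in electronic energy: the same order in the zero-point-corrected energy in 47, the other order in none, too close to call in 3; the count holds this pair too.

For a further pair of this class, carry the gap over from electronic energy to the zero-point-corrected energy unchanged and allow 0.4 kcal/mol, which covers eight cases of ten; against a gap's 0.2 kcal/mol, a barrier's own median move is 0.4 kcal/mol: twice as much or more; what is counted is how the change of the kind of energy carries through a pair, not the error of the harmonic treatment.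

Worked on this pair: a move of 0.0 kcal/mol, within the 0.4 kcal/mol that eight of ten keep; the methoxy member has the lower barrier in electronic energy and in the zero-point-corrected energy alike: the order holds.

How often such an estimate holds was counted on some computed cases of the class; for further cases it may hold less often.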